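Question: which bonds change in the step `CN(C)C(=O)C[N+:5]([B-:9](F)(F)[CH2:6][CH:2]=[CH2:1])=[CH2:4]>>CN(C)C(=O)C[N:5]([B:9](F)F)[CH2:4][CH2:1][CH:2]=[CH2:6]`, and what reaction energy belongs to it?

The ring of atoms in which the bonds change has six members: C1, C2, C6, B9, N5 and C4. The step drawn here, read from left to right, is a transfer of the allyl group from boron to the imine carbon within the adduct of an allylborane with an imine, over a ring of six, giving an aminoborane.

The reactant is a single molecule with two formal charges, the positive one on N5 and the negative one on B9. C4 is a methylene end, joined to N5 by a double bond. B9 bears two fluorine atoms and the allyl chain, which is attached through its methylene C6; the other end of that chain is the methylene C1, joined to C2 by a double bond. On N5 stands a methylene group that leads to the dimethylamide group. The product is also a single molecule, and it carries no formal charge. One bond is new on the product side, C1-C4, and one is gone, C6-B9. C1-C2 drops to a single bond, C2-C6 rises to a double bond, and N5-C4 drops to a single bond. The allyl chain is attached through C1 in the product, and C6 is the methylene end of its double bond. B9 has four bonds in the reactant and three in the product.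

Both reaction energies are taken between the reactant and the product, each at its lowest located minimum, the reactant side's energy being taken off the product side's; throughout this class one molecule becomes another; energies, geometries and harmonic frequencies alike come from B3LYP-D3(BJ)/def2-SVP, gas phase; free energies are for ideal gases at 298.15 K, each species at 1 atm; the entropy term of a correction is minus that temperature times the change of entropy, so a loss of entropy gives it a plus sign. This step's reaction energy is -23.2 kcal/mol in electronic energy and -23.0 kcal/mol in free energy: a correction of +0.2 kcal/mol. This correction is made of +1.6 kcal/mol in zero-point energy and thermal enthalpy and -1.4 kcal/mol in the entropy term. Across all classes, over 17,607 computed steps in which one molecule becomes another (none larger than 26 non-hydrogen atoms), the median correction is +0.1 kcal/mol, four in five from -1.6 kcal/mol to +3.1 kcal/mol; a step of an unknown class can go by the rule by the count of molecules: its electronic reaction energy alone, with a margin of 3.0 kcal/mol. For the 192 steps counted in this class alone the correction has a median of +1.5 kcal/mol and spans +0.5 kcal/mol to +2.6 kcal/mol in four cases of five; this step lies under that range. To estimate the reaction energy in free energy of a further step of this class, add 1.5 kcal/mol to its electronic reaction energy and allow a margin of 1.1 kcal/mol, which is that range's greatest distance from the median and holds at least four in five of the counted corrections; the margins told here describe the correction's spread, not the reaction energy's accuracy; a class whose margin is over half of its median (1.1 kcal/mol on 1.5 kcal/mol) settles the correction's sign in four cases of five and leaves its size between +0.5 kcal/mol and +2.6 kcal/mol: the sign carries over, the amount does not. On this step the rule by the count of molecules adds nothing: -23.2 kcal/mol against -23.0 kcal/mol computed, 0.2 kcal/mol apart, inside the count's margin of 3.0 kcal/mol. The class's rule yields -23.2 kcal/mol plus 1.5 kcal/mol, that is -21.7 kcal/mol, and leaves 1.3 kcal/mol to the computed -23.0 kcal/mol: outside the class's margin of 1.1 kcal/mol; the nearer estimate is the one by the count of molecules.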